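Start with what the forecaster could see: the structures, the bonds that change, the level and the medium. What could it not see? Any number from the calculation. Here is the step it was shown, and you should read it the same way: `C[c:5]1[n:3][n:7](-c2ccccc2)[c:9](=O)[o:1]1>>C[C:5]#[N+:3][N-:7]c1ccccc1.O=[C:9]=[O:1]`. The step drawn here, read from left to right, is a loss of carbon dioxide from a 1,3,4-oxadiazol-2(3H)-one to a nitrile imine.

The reactant is a five-membered ring. Walk round it with the labels. O1 is bonded to C5 and to C9, N3 is bonded to C5 and to N7, and N7 closes the ring at C9. The methyl group stands on C5, the phenyl group stands on N7, and C9 carries the oxygen outside the ring. C5-O1 and N7-C9 break. On the right of the arrow you find carbon dioxide, which holds C9 and O1, and a chain with a triple bond drawn from C5 to N3 and formal charges on N3 and N7.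

So how would you reason from there? The forecaster reasoned that nothing formed between the two fragments. It thought the release of carbon dioxide would be offset by the cost of a high-energy dipole. The forecaster concluded that the step would be uphill and that the transition state would be late. It reasoned that a stabilized ring and a costly dipole would fix the height of the barrier.

And the two breaking bonds? The forecaster thought C5-O1 the weaker and more polarized bond. It reasoned that the N3 lone pair would push into C5 and expel O1. It expected that bond to be well advanced at the saddle point. N7-C9 was thought to be the stronger, amide-like bond, and the forecaster expected it to lag.

Now turn to the calculation. What do you meet at the top of the path? The saddle point carries a single imaginary frequency of 349i cm-1, and the path runs in one stage. Start with the carbon-oxygen bond, where the optimised structures have C5-O1 at 1.36 Å at the reactant end of the path and C5-O1 at 2.30 Å at the transition state. The forecast of 1.98 Å for C5-O1 is 0.32 Å shorter than the calculated value. For the nitrogen-carbon bond you read N7-C9 at 1.38 Å at the reactant end of the path and N7-C9 at 1.76 Å at the transition state. The forecast of 1.76 Å for N7-C9 is exactly the calculated value and counts as a hit.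

Lengths are one measure, and bond orders are another. By bond order is meant the Wiberg bond order in the IAO basis, by charge the IAO charge, at B3LYP-D3(BJ)/def2-SVP. How far has each bond come? C5-O1 stands at 86% of its change in bond order at the transition state, and N7-C9 stands at 54% of its change in bond order. The two breaking bonds have made 70% of their change in bond order on average, with a synchronicity of 0.77 at the transition state. As to where the saddle point stands on the path, the blind forecast that the transition state would be late holds: the saddle point is late.

Look closer at that structure. At the transition state, N7-C9 is less advanced than C5-O1, and the bond order of N7-C9 at the transition state, 0.53, is larger than that of C5-O1, 0.15. Of the stretching of the two breaking bonds in the imaginary mode, C5-O1 makes up 63%. The three bonds that stay in the fragments appear as a C5-N3 bond order of 2.23 at the transition state, a C9-O1 bond order of 1.61 and an N3-N7 bond order of 1.24.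

That leaves the energy, so how high is the climb? Barriers are counted from the reactant at its lowest located minimum; unless something else is named they are given in electronic energy, in the gas phase, at ωB97M-V/def2-TZVP//B3LYP-D3(BJ)/def2-SVP. For the whole step the calculation has a 49.4 kcal/mol reaction energy in electronic energy between the separate, relaxed molecules of the two sides at ωB97M-V/def2-TZVP//B3LYP-D3(BJ)/def2-SVP in the gas phase. Keeping the structures of the saddle point and of the minima on both sides as B3LYP-D3(BJ)/def2-SVP gave them, the barrier in electronic energy above the reactant at its lowest located minimum in the gas phase is 54.3 kcal/mol at B3LYP-D3(BJ)/def2-SVP, 55.5 kcal/mol at B3LYP/6-31G(d), 51.8 kcal/mol at B3LYP-D3(BJ)/def2-TZVP, 58.2 kcal/mol at M06-2X/6-311+G(d,p) and 59.9 kcal/mol at ωB97M-V/def2-TZVP. The blind forecast of 38.0 kcal/mol for the barrier in electronic energy above the reactant at its lowest located minimum at ωB97M-V/def2-TZVP//B3LYP-D3(BJ)/def2-SVP in the gas phase lies 21.9 kcal/mol under the calculated value.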